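`C[N:3]=[N+:8]=[N-:9].C1CC[C:1](C2CC2)=[CH:7]C1`

Start with what the drawing can vouch for, and with nothing else. The azide carries a methyl group on N3; N8 sits in the middle of the nitrogen chain and N9 at its end. N8 has a formal plus charge and N9 a formal minus charge. The second partner holds a ring of six carbon atoms. Its double bond is C7-C1. C1 bears a cyclopropyl group and a ring methylene group and no hydrogen; C7 bears one hydrogen and the other ring methylene group.

The step as drawn is `C[N:3]=[N+:8]=[N-:9].C1CC[C:1](C2CC2)=[CH:7]C1>>C[N:3]1[N:8]=[N:9][C@@:1]2(C3CC3)CCCC[C@@H:7]12`. As drawn, from left to right, this step is a 1,3-dipolar cycloaddition of an azide to an alkene.

Read the two sides against each other. The new bonds are N3-C7 and N9-C1, and they tie N3, N8, N9, C1 and C7 into one ring. C7-C1 drops to a single bond, and N3-N8 drops to a single bond too. The drawn product has no formal charge left on N8 or N9. C7 keeps its hydrogen, and C1 keeps its cyclopropyl group, now as a neighbour of N9.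

A drawing vouches for connections and says nothing of distances or energies. Two conventions come next. Energies are given in electronic energy at B3LYP-D3(BJ)/def2-SVP in the gas phase and a barrier is counted from the complex of the two partners, unless something else is named. By bond order is meant the Wiberg bond order in the IAO basis.

How far apart do N3 and C7 stand on the path, and N9 and C1? 4% into the stretch of the path in which the bonds change, the electronic energy at B3LYP-D3(BJ)/def2-SVP in the gas phase stands at 13.6 kcal/mol above the complex of the two partners; N3-C7 is 2.51 Å long (bond order 0.06), N9-C1 is 2.54 Å long (0.06).

The path has a single stage. Where, then, does the saddle point lie? The transition state comes at 42% of the stretch of the path in which the bonds change. Is a per cent of the stretch a fair measure of how far the bonds have come? Judged by how far the bond changes have come at the transition state, 36% on average (under 40% early, over 60% late), the transition state is early; the per cent of the stretch says where it lies on the way, which is another measure.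

How high does that saddle point stand? The calculation gives a barrier of 22.8 kcal/mol above the complex of the two partners, in electronic energy at B3LYP-D3(BJ)/def2-SVP in the gas phase. Beside it stands a barrier of 27.4 kcal/mol above the complex of the two partners, in electronic energy at ωB97M-V/def2-TZVP//B3LYP-D3(BJ)/def2-SVP in the gas phase.

Back to N3-C7 and N9-C1: how long are they beyond the saddle point, and what are their bond orders? 76% into the stretch of the path in which the bonds change, the electronic energy at B3LYP-D3(BJ)/def2-SVP in the gas phase stands at 9.4 kcal/mol above the complex of the two partners; N3-C7 is 1.84 Å long (bond order 0.72), N9-C1 is 1.78 Å long (0.75). At 76% of that stretch the path is not yet at its end: the energy there lies 29.2 kcal/mol above the minimum at the product end of the path. For the whole step the calculation finds a -19.8 kcal/mol reaction energy between the minima at the two ends of the path, in electronic energy at B3LYP-D3(BJ)/def2-SVP in the gas phase.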